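`CN(C)C(=O)[CH:7]=[N+:1]=[N-:9].C1[CH:4]=[CH:2]1`

The bonds to be made are C7-C4 and N9-C2, and the double bonds to become single are C7-N1 and C4-C2, all read from `CN(C)C(=O)[CH:7]=[N+:1]=[N-:9].C1[CH:4]=[CH:2]1>>CN(C)C(=O)[C@@H:7]1[N:1]=[N:9][C@@H:2]2C[C@H:4]12`. The step drawn here, read from left to right, is a 1,3-dipolar cycloaddition of a diazo compound to an alkene. The left side holds two separate molecules. The diazo compound `CN(C)C(=O)[CH:7]=[N+:1]=[N-:9]` contains a chain of C7, N1 and N9, with a formal positive charge on N1 and a formal negative charge on N9. C7 stands at the carbon end of that chain and carries one hydrogen and the carbonyl carbon of a dimethylamide group. The alkene `[CH:2]1=[CH:4]C1` is cyclopropene, a three-membered carbon ring in which a double bond joins C4 and C2, each bearing one hydrogen, and a methylene carbon completes the ring. The right side holds one molecule, `CN(C)C(=O)[C@@H:7]1[N:1]=[N:9][C@@H:2]2C[C@@H:4]21`, with no formal charges. C7-C4 forms between the diazo carbon and one alkene carbon. N9-C2 forms between the terminal nitrogen and the other alkene carbon. C7-N1 drops to a single bond, and C4-C2 drops to a single bond. A five-membered ring of C7, N1, N9, C2 and C4 results, and it shares the edge between C4 and C2 with the three-membered ring. C7, C2 and C4 are drawn as stereocentres, each with one hydrogen. Electronic energies in the gas phase are used throughout; the geometries come from B3LYP-D3(BJ)/def2-SVP and stay the same at both levels; reaction energies are differences between the separate, relaxed molecules of the two sides. The reaction energy of this step is -55.5 kcal/mol at B3LYP-D3(BJ)/def2-SVP, -50.3 kcal/mol at B3LYP-D3(BJ)/def2-TZVP: a shift of +5.2 kcal/mol. Over 719 counted steps of this class, the median shift is +4.7 kcal/mol, with eight of ten between +3.8 kcal/mol and +6.3 kcal/mol; this step is among those counted and lies inside that span. On a further step of the class, the class's rule gives that step's reaction energy at B3LYP-D3(BJ)/def2-TZVP as the one at B3LYP-D3(BJ)/def2-SVP plus 4.7 kcal/mol; 1.6 kcal/mol is the margin (how far that span reaches from its median); the margin is on the shift between the two levels alone, not on how accurate either level is. Worked on this step, -55.5 kcal/mol plus 4.7 kcal/mol makes -50.8 kcal/mol, against -50.3 kcal/mol at B3LYP-D3(BJ)/def2-TZVP; the difference, 0.5 kcal/mol, is inside the margin. On the same geometries the more reliable ωB97M-V/def2-TZVP gives this step a reaction energy of -59.4 kcal/mol.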